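The bonds to be made and broken are read off the labels of this reaction: `C/[C:4](C[C:3](=O)[NH:1]O)=[N:5]/N>>C[C:4]1([N:5](N)[NH:1]O)C[C:3]1=O`. What changes in this step is this: a carbon-carbon bond forms, a nitrogen-nitrogen bond forms, a carbon-nitrogen bond breaks and a carbon-nitrogen double bond becomes a single bond; the class of this step holds steps that start from one molecule, taken from two public data sets and computed anew, that share one pattern of such changes with it. For the class it counts which bonds change and which of them share an atom, nothing else in the molecule; no member has more than 10 non-hydrogen atoms. C3-C4 and N1-N5 are the two bonds to make, N1-C3 is the one to break, and C4-N5 drops to a single bond in the same step. The reactant is an open chain: a hydrazone with a hydroxamic acid at its other end. C4 is the hydrazone carbon, carrying a methyl group and a methylene group and double-bonded to N5. N5 carries an amino group. The methylene group links C4 to C3, the carbonyl carbon of the hydroxamic acid. C3 is bonded to N1, and N1 carries one hydrogen and a hydroxyl group. At the saddle point, C3, C4, N5 and N1 make up a ring of four atoms. New in the product is a ring of three carbons, a cyclopropanone made of C3, C4 and the methylene carbon, with the carbonyl on C3. C4 now bears N5 through a single bond, and N5 now bears N1, giving a chain of three nitrogens that runs from the amino group through N5 and N1 to the hydroxyl group. Counted from the minimum at the reactant end of the path: electronic energies, gas phase, geometries from B3LYP-D3(BJ)/def2-SVP throughout. The barrier of this step: 88.6 kcal/mol at B3LYP/def2-SVP; 87.9 kcal/mol at B3LYP-D3(BJ)/def2-SVP; the move, -0.7 kcal/mol. In its class, 35 steps computed alike, the same change comes to -0.4 kcal/mol in the median and to between -1.2 kcal/mol and +0.2 kcal/mol in eight of ten: this step lies inside that span. A small median move, -0.4 kcal/mol: what counts on a next step of this class computed alike is the allowance, 0.8 kcal/mol around the barrier at B3LYP/def2-SVP with the median added: it held in eight of ten or more of these steps. With nothing added this step's barriers at B3LYP/def2-SVP and at B3LYP-D3(BJ)/def2-SVP lie 0.7 kcal/mol apart; the sum with the median, 88.2 kcal/mol, is 0.3 kcal/mol off, within the allowance. This step belongs to the 35 steps counted.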